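`c1ccc([N-:1][N+:7]#[CH:9])cc1.C[C:2](CO)=[CH2:6]`

Bonds to make: C9-C2 and N1-C6, in `c1ccc([N-:1][N+:7]#[CH:9])cc1.C[C:2](CO)=[CH2:6]>>C[C@@:2]1(CO)[CH:9]=[N:7][N:1](c2ccccc2)[CH2:6]1`. As drawn, from left to right, this step is a 1,3-dipolar cycloaddition of a nitrile imine to an alkene.

Reading the left side, note to self. In `[CH:9]#[N+:7][N-:1]c1ccccc1` the phenyl ring is bonded to N1, which carries the formal minus charge. N7 carries the formal plus charge and is joined to N1 on one side and, by a triple bond as drawn, to C9 on the other. C9 has one hydrogen. The alkene `[CH2:6]=[C:2](C)CO` has C2 double-bonded to the methylene carbon C6, and C2 also bears a methyl group and a hydroxymethyl group.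

Now the right side, `C[C@@:2]1(CO)[CH:9]=[N:7][N:1](c2ccccc2)[CH2:6]1`. It holds a ring of five atoms: C2, C9, N7, N1, C6. The chain C9, N7, N1 has its two ends tied to the two alkene carbons, so a ring closes. C2-C6 drops to a single bond. C9-N7 is drawn triple on the left and double on the right. N7-N1 is drawn single on both sides. The formal charges are gone on the right. N1 keeps its phenyl ring and C9 keeps its hydrogen. The methyl and hydroxymethyl groups stay on C2, which ends up as a ring carbon with four carbon neighbours.

Setting for these notes: the setting, unless another is named: electronic energy, B3LYP-D3(BJ)/def2-SVP, the gas phase, with a barrier measured from the complex of the two partners. Bond orders are Wiberg bond orders in the IAO basis.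

Two distances to watch along the path: C9-C2 and N1-C6. 25% of the way along the stretch of the path in which the bonds change, the electronic energy at B3LYP-D3(BJ)/def2-SVP in the gas phase lies 10.7 kcal/mol above the complex of the two partners; C9-C2 measures 2.37 Å (bond order 0.19), N1-C6 measures 2.48 Å (0.16).

Where does the transition state lie? The transition state comes at 30% of the stretch of the path in which the bonds change. How far have the bond changes come at that point? Judged by how far the bond changes have come at the transition state, 23% on average (under 40% early, over 60% late), the transition state is early; the per cent of the stretch says where it lies on the way, which is another measure. How high is the barrier? The climb comes out as a barrier of 11.0 kcal/mol above the complex of the two partners, in electronic energy at B3LYP-D3(BJ)/def2-SVP in the gas phase. Beside it stands a barrier of 13.4 kcal/mol above the complex of the two partners, in electronic energy at ωB97M-V/def2-TZVP//B3LYP-D3(BJ)/def2-SVP in the gas phase.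

Along the path the bonds change in one stage.

Then C9-C2 and N1-C6 once more. 74% of the way along the stretch of the path in which the bonds change, the electronic energy at B3LYP-D3(BJ)/def2-SVP in the gas phase lies 16.6 kcal/mol below the complex of the two partners; C9-C2 measures 1.64 Å (bond order 0.88), N1-C6 measures 2.04 Å (0.69).

The path goes on beyond the point at 74% of that stretch: the energy there is still 40.1 kcal/mol above the minimum at the product end of the path. The calculation gives a reaction energy that comes to -56.7 kcal/mol between the minima at the two ends of the path, in electronic energy at B3LYP-D3(BJ)/def2-SVP in the gas phase.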